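`O=[C:1]1[C@H:4]2[CH:8]=[CH:7][C@@H:3]([O:10]1)[CH:6]=[CH:2]2>>O=[C:1]=[O:10].[cH:4]1[cH:8][cH:7][cH:3][cH:6][cH:2]1`

`O=[C:1]1[C@@H:4]2[CH:8]=[CH:7][C@H:3]([O:10]1)[C:6](c1ccccn1)=[CH:2]2>>O=[C:1]=[O:10].c1ccc(-[c:6]2[cH:3][cH:7][cH:8][cH:4][cH:2]2)nc1`

Read from left to right, both reactions drawn here are of one class: each is a retro-Diels-Alder loss of carbon dioxide from the bicyclic adduct of a 2-pyrone and an alkyne.

The hydrogen member and the 2-pyridyl member share one bicyclic skeleton. Its bridgehead carbons, C3 and C4, are linked by three bridges of two atoms each. In one bridge, C7 and C8 are joined by a double bond, with C7 on C3 and C8 on C4. In the second, C2 and C6 are joined by a double bond, with C6 on C3 and C2 on C4. The third bridge is a cyclic ester: its carbonyl carbon C1 is attached to C4, and its ring oxygen O10 is attached to C3. Each reaction breaks the same two bonds, C4-C1 and C3-O10, and no bond forms between atoms that were separate in the reactant. C1 departs with O10 and the carbonyl oxygen as carbon dioxide, and O10-C1 rises to a double bond. The ring of C2, C3, C4, C6, C7 and C8 remains and becomes a benzene ring. The two members differ at C6. In the hydrogen member, C6 carries a hydrogen atom; in the 2-pyridyl member, it carries a pyridine ring through the ring carbon adjacent to the ring nitrogen. C6 is an end of neither breaking bond. It stands next to C3, an end of C3-O10, and C2 lies between it and C4. Besides carbon dioxide, the hydrogen member gives benzene, and the 2-pyridyl member gives a benzene ring that keeps the 2-pyridyl group on C6.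

No lower barrier is named where the two lie within 1.0 kcal/mol; both media use one set of geometries, optimised in the gas phase; a barrier means, for both members, the height above the reactant at its lowest located minimum; electronic energy and the level B3LYP-D3(BJ)/def2-SVP apply to every barrier here.

In the gas phase the calculation gives 13.9 kcal/mol for the hydrogen member and 16.1 kcal/mol for the 2-pyridyl member; the gap is 2.2 kcal/mol, and the lower barrier is the hydrogen member's.

In a conductor-like polarizable continuum model of acetonitrile one finds a barrier of 12.9 kcal/mol for the hydrogen member and of 14.9 kcal/mol for the 2-pyridyl member; between the two lies a gap of 2.0 kcal/mol, the hydrogen member being the lower.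

Going from the gas phase to the conductor-like model of acetonitrile, the barrier of the hydrogen member moves by -1.0 kcal/mol, that of the 2-pyridyl member by -1.2 kcal/mol; the gap between the two, counted as the 2-pyridyl member's barrier less the hydrogen member's, changes from +2.2 kcal/mol to +2.0 kcal/mol, by 0.2 kcal/mol.

For the 329 pairs counted in this class, which 247 reactions make up, a gap moves by 0.4 kcal/mol in the median where a barrier moves by 1.0 kcal/mol (sizes alone), and by 0.7 kcal/mol or less in eight pairs of ten; 129 of the pairs have a gap that is called in the gas phase: in the conductor-like model of acetonitrile the order is kept in 109 of these, turned round in none and too close to call in 20; this pair is one of those counted.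

As for a further pair of this class, the gap in the conductor-like model of acetonitrile is estimated as the gap in the gas phase, plus or minus 0.7 kcal/mol in eight cases of ten; against a gap's 0.4 kcal/mol, a barrier's own median move is 1.0 kcal/mol: twice as much or more; the 0.7 kcal/mol comes from the spread of the gaps' moves and says nothing of the error of the continuum model.

Here the gap moves by 0.2 kcal/mol, which is within the allowance of 0.7 kcal/mol; and the order stands: the lower barrier is the hydrogen member's in the gas phase and in the conductor-like model of acetonitrile.

How often such an estimate holds was counted on some computed cases of the class; for further cases it may hold less often.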